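`CO[CH2:9][C:2]1([N+:8](=[O:6])[O-:4])CCCCCC1`

Question: how large is the barrier of this step in each of two kinds of calculation, does the step go with its class, and what allowance belongs to a next step of that class?

The reactant has a saturated seven-membered carbocycle with one quaternary carbon, C2. C2 carries the nitro group through N8, and its neighbour outside the ring is C9, a methylene carbon that carries the methoxy group and two hydrogens, one of them H9. Within the nitro group, N8 has a formal positive charge, O4 has a formal negative charge, and O6 is double-bonded to N8. The reaction as drawn is `CO[CH2:9][C:2]1([N+:8](=[O:6])[O-:4])CCCCCC1>>CO[CH:9]=[C:2]1CCCCCC1.[N:8](=[O:6])[OH:4]`. As drawn, from left to right, this step is a five-centre loss of nitrous acid from a nitroalkane.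

Two bonds break, H9-C9 and C2-N8, and H9 passes to O4, where the H9-O4 bond forms. C9-C2 rises to a double bond. The organic product `CO[CH:9]=[C:2]1CCCCCC1` is an enol ether whose new double bond joins the ring at C2, and C9 now bears the methoxy group and one hydrogen. The other product, `[O:6]=[N:8][OH:4]`, is neutral, with the former H9 on O4.

The geometries come from B3LYP-D3(BJ)/def2-SVP; the barriers, electronic energies in the gas phase, count from the reactant at its lowest located minimum. Between B3LYP/def2-SVP and B3LYP-D3(BJ)/def2-SVP this step's barrier moves by +0.4 kcal/mol: from 42.3 kcal/mol to 42.7 kcal/mol. Computed alike, 94 steps of its class show a median move of +0.4 kcal/mol; eight of ten are found in the span from -0.3 kcal/mol to +1.1 kcal/mol: this step lies inside that span. Little comes from the class's median move, +0.4 kcal/mol, so look to the allowance; for a next step computed alike expect the barrier at B3LYP-D3(BJ)/def2-SVP within 0.7 kcal/mol of its barrier at B3LYP/def2-SVP plus the class's median: in the class itself that held for eight of ten or more of the steps. The bare distance between this step's two barriers is 0.4 kcal/mol; after the median is added the sum, 42.7 kcal/mol, stands 0.0 kcal/mol away, within the allowance. This step is one of the 94 steps counted.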